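Three bonds are drawn as changing in `CC(C)[CH2:3][C:7]([N-:6][O:8][C:1](C)=O)=[O:2]>>C[C:1](=O)[O-:8].CC(C)[CH2:3][N:6]=[C:7]=[O:2]`: C3-N6 forms, C3-C7 breaks and N6-O8 breaks. In the reactant, the formal negative charge stands on N6, which is bonded to C7 of the carbonyl group and to O8, the oxygen that carries the acetyl group. C3 is the methylene carbon of the alkyl chain and is bonded to C7. On the product side, C3 is bonded to N6, and O8 has left with C1 as a separate anion, so the negative charge now belongs to that fragment. C7-N6 rises to a double bond, and C7 ends up bonded only to N6 and O2.

The step drawn here, read from left to right, is a Lossen rearrangement of an O-acyl hydroxamate anion to an isocyanate and a carboxylate ion.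

One saddle point connects these two sides. How high does it stand above the reactant? Which number deserves the name barrier, when that one saddle point can be quoted as electronic energy, with zero-point energy, as enthalpy and as free energy? How far apart do these numbers stand? And where does the step end?

For the numbers, what follows is electronic energy at ωB97M-V/def2-TZVP on geometries from B3LYP-D3(BJ)/ma-def2-SVP (with p functions on hydrogen) in a conductor-like polarizable continuum model of water wherever nothing else is named, with each barrier counted from the reactant at its lowest located minimum; the geometries were optimised in that medium too. For the bare saddle point the calculation finds a barrier in electronic energy above the reactant at its lowest located minimum at ωB97M-V/def2-TZVP//B3LYP-D3(BJ)/ma-def2-SVP (with p functions on hydrogen) in a conductor-like polarizable continuum model of water that comes to 29.7 kcal/mol. Vibration enters with zero-point energy, and the same saddle point then shows a barrier in electronic energy with zero-point energy above the reactant at its lowest located minimum at ωB97M-V/def2-TZVP//B3LYP-D3(BJ)/ma-def2-SVP (with p functions on hydrogen) in a conductor-like polarizable continuum model of water that comes to 26.8 kcal/mol. Next comes enthalpy, with a barrier in enthalpy above the reactant at its lowest located minimum at ωB97M-V/def2-TZVP//B3LYP-D3(BJ)/ma-def2-SVP (with p functions on hydrogen) in a conductor-like polarizable continuum model of water that comes to 27.5 kcal/mol. Free energy follows, and the harmonic treatment yields a barrier in free energy (harmonic, 1 atm) above the reactant at its lowest located minimum at ωB97M-V/def2-TZVP//B3LYP-D3(BJ)/ma-def2-SVP (with p functions on hydrogen) in a conductor-like polarizable continuum model of water that comes to 25.2 kcal/mol. Seen as a shift, going from electronic energy to free energy (harmonic, 1 atm) at B3LYP-D3(BJ)/ma-def2-SVP (with p functions on hydrogen) in a conductor-like polarizable continuum model of water lowers the barrier, counted from the reactant at its lowest located minimum, by 4.5 kcal/mol. The low modes are another choice inside free energy, and their treatment gives a barrier in free energy (low modes after Grimme, 1 atm) above the reactant at its lowest located minimum at ωB97M-V/def2-TZVP//B3LYP-D3(BJ)/ma-def2-SVP (with p functions on hydrogen) in a conductor-like polarizable continuum model of water that comes to 25.8 kcal/mol. As a shift, going from electronic energy to free energy (low modes after Grimme, 1 atm) at B3LYP-D3(BJ)/ma-def2-SVP (with p functions on hydrogen) in a conductor-like polarizable continuum model of water lowers the barrier, counted from the reactant at its lowest located minimum, by 3.9 kcal/mol.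

The standard state of a free energy of a dissolved species is the reference concentration or pressure at which each species is taken to be present. Taken at the other reference, the harmonic free energy shows a barrier in free energy (harmonic, 1 M) above the reactant at its lowest located minimum at ωB97M-V/def2-TZVP//B3LYP-D3(BJ)/ma-def2-SVP (with p functions on hydrogen) in a conductor-like polarizable continuum model of water that comes to 25.2 kcal/mol. The low-mode treatment at that reference shows a barrier in free energy (low modes after Grimme, 1 M) above the reactant at its lowest located minimum at ωB97M-V/def2-TZVP//B3LYP-D3(BJ)/ma-def2-SVP (with p functions on hydrogen) in a conductor-like polarizable continuum model of water that comes to 25.8 kcal/mol.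

The step has a reaction energy in electronic energy between the minima at the two ends of the path at ωB97M-V/def2-TZVP//B3LYP-D3(BJ)/ma-def2-SVP (with p functions on hydrogen) in a conductor-like polarizable continuum model of water that comes to -27.5 kcal/mol. The same two ends have a reaction energy in electronic energy between the minima at the two ends of the path at B3LYP-D3(BJ)/ma-def2-SVP (with p functions on hydrogen) in a conductor-like polarizable continuum model of water that comes to -32.7 kcal/mol.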